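Both starting materials are open-chain dienes that close to a cyclobutene. In the hydrogen member, `C/[CH:5]=[C:8](\C)[CH:9]=[CH2:6]`, the end carbon C5 carries a methyl group and a hydrogen. In the amino member, `C/[C:8]([CH:9]=[CH2:6])=[C:5](\C)N`, that hydrogen is replaced by an amino group, and all the rest is the same: C8 bears a methyl group, C9 a hydrogen, and C6 is a plain methylene end. The changed group sits directly on a reacting atom. C5-C6 forms and gives the ring, `C[C:8]1=[CH:9][CH2:6][CH:5]1C` in one case and `C[C:8]1=[CH:9][CH2:6][C@@:5]1(C)N` in the other. As drawn, C8-C5 drops to a single bond, C9-C6 drops to a single bond, and C8-C9 rises to a double bond.

What would one expect from the structures alone? The forecaster reasoned that the nitrogen lone pair is conjugated with the diene and would stabilise the amino starting material. It reasoned that this conjugation would be gone in the ring product, where the substituted carbon is saturated. The forecaster thought the saddle point would keep only part of that stabilisation. It reasoned further that the written geometry would put the amino group on the inward side of the closing diene, where a lone pair should repel the bond being made. The forecaster expected the hydrogen member to have the lower barrier, with a gap of several units of energy.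

Before any energy, the convention: what follows is electronic energy at ωB97M-V/def2-TZVP on geometries from B3LYP-D3(BJ)/def2-SVP in the gas phase wherever nothing else is named, with each barrier counted from the minimum at the reactant end of the path. On the ordering, the blind forecast that the hydrogen member would have the lower barrier holds: the barrier in electronic energy above the minimum at the reactant end of the path at ωB97M-V/def2-TZVP//B3LYP-D3(BJ)/def2-SVP in the gas phase for the amino member, 47.0 kcal/mol, is higher than that for the hydrogen member, 41.2 kcal/mol. In the calculation, the barrier in electronic energy above the minimum at the reactant end of the path at ωB97M-V/def2-TZVP//B3LYP-D3(BJ)/def2-SVP in the gas phase of the amino member lies 5.8 kcal/mol above that of the hydrogen member. As for the size of that gap, the blind forecast of 5.0 kcal/mol for the gap by which the hydrogen member would lie below the other, both barriers taken in electronic energy above the minimum at the reactant end of the path at ωB97M-V/def2-TZVP//B3LYP-D3(BJ)/def2-SVP in the gas phase, came out 0.8 kcal/mol too small, which counts as a hit.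

Now the two saddle points, each with its reacting atoms in a ring of four. The amino group stands on C5. The bond to ask about is C5-C6. In the optimised structures, C5-C6 at the transition state of the hydrogen member, 2.16 Å, is shorter than that bond at the transition state of the amino member, 2.27 Å. For what comes next, bond orders are Wiberg bond orders in the IAO basis, at B3LYP-D3(BJ)/def2-SVP. By that count, the share of its change in bond order that C5-C6 has made at the transition state of the hydrogen member, 58%, is larger than that at the transition state of the amino member, 48%. On the position along the path, the transition state is central in both members. At the far end of the step, the reaction energy in electronic energy between the minima at the two ends of the path at ωB97M-V/def2-TZVP//B3LYP-D3(BJ)/def2-SVP in the gas phase for the amino member, 5.2 kcal/mol, is higher than that for the hydrogen member, 4.1 kcal/mol.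

Does the C5-C6 distance at the transition state go along with the barrier here? In this pair the lower barrier in electronic energy above the minimum at the reactant end of the path at ωB97M-V/def2-TZVP//B3LYP-D3(BJ)/def2-SVP in the gas phase goes with the shorter C5-C6 distance at the transition state.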